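`CN(O)[CH2:8][CH2:1][O:7][CH3:9]`

Let us start with the ring of six reacting atoms that we find at the saddle point: C8, H8, H9, C9, O7 and C1. We draw the starting molecule, `CN(O)[CH2:8][CH2:1][O:7][CH3:9]`, and walk round those atoms. C8 carries H8 and the nitrogen with its methyl and hydroxyl groups. C8 is bonded to C1, C1 to O7, O7 to the methyl carbon C9, and C9 carries H9. To close the circle, H9 has to meet H8.

Now the bonds. C8-H8 breaks. C9-H9 breaks. C1-O7 breaks. H8-H9 forms, and that gives us dihydrogen, `[H][H]`. C1-C8 rises to a double bond, which leaves the alkene `C=CN(C)O`. C9-O7 rises to a double bond, which leaves formaldehyde, `C=O`. So one molecule falls into three, and all of this is written as one step: `CN(O)[CH2:8][CH2:1][O:7][CH3:9]>>CN(O)[CH:8]=[CH2:1].[O:7]=[CH2:9].[H][H]`.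

What do we want to know? How high is the saddle point above the starting minimum? What does the step cost from end to end? And how far does each of these numbers depend on the level at which we ask?

Before any number goes on the board, we fix our convention: unless something else is named, an energy here is an electronic energy at B3LYP-D3(BJ)/def2-SVP in the gas phase, and a barrier is counted from the minimum at the reactant end of the path. The saddle point and the minima on both sides were optimised at that level, and every other level is a single point on those structures.

For the geometry's own level the calculation gives a 76.4 kcal/mol barrier in electronic energy above the minimum at the reactant end of the path at B3LYP-D3(BJ)/def2-SVP in the gas phase. From end to end we have a reaction energy in electronic energy between the minima at the two ends of the path at B3LYP-D3(BJ)/def2-SVP in the gas phase that comes to 34.7 kcal/mol.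

We turn to the next name on our list. Here the board shows a 77.6 kcal/mol barrier in electronic energy above the minimum at the reactant end of the path at B3LYP/def2-SVP//B3LYP-D3(BJ)/def2-SVP in the gas phase. The two ends of the path are then separated by a reaction energy in electronic energy between the minima at the two ends of the path at B3LYP/def2-SVP//B3LYP-D3(BJ)/def2-SVP in the gas phase that comes to 33.8 kcal/mol. Back at the geometry's own level, at B3LYP-D3(BJ)/def2-SVP, in electronic energy, the D3(BJ) dispersion term lowers the barrier, counted from the minimum at the reactant end of the path, by 1.2 kcal/mol.

The remaining level changes both the name in front of the slash and the basis set behind it. There we read an 85.4 kcal/mol barrier in electronic energy above the minimum at the reactant end of the path at ωB97M-V/def2-TZVP//B3LYP-D3(BJ)/def2-SVP in the gas phase. For the ends of the path we get a reaction energy in electronic energy between the minima at the two ends of the path at ωB97M-V/def2-TZVP//B3LYP-D3(BJ)/def2-SVP in the gas phase that comes to 36.8 kcal/mol. As for the shift in the barrier, set against B3LYP-D3(BJ)/def2-SVP, ωB97M-V/def2-TZVP//B3LYP-D3(BJ)/def2-SVP raises the barrier, counted from the minimum at the reactant end of the path, by 9.0 kcal/mol, both in electronic energy in the gas phase.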